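The forecaster thought first of the oxygen on sulfur when it saw this step: `C[S@@:7]([CH2:4][C:5](C(F)(F)C(F)(F)F)=[CH2:1])=[O:8]>>C[S:7][O:8][CH2:1][C:5](C(F)(F)C(F)(F)F)=[CH2:4]`. As drawn, from left to right, this step is a [2,3]-sigmatropic rearrangement of an allylic sulfoxide or selenoxide (the Mislow-Evans type).

As drawn, C1-O8 forms and C4-S7 breaks. C1-C5 and S7-O8 drop to single bonds and C5-C4 rises to a double bond. The methyl group stays on S7 throughout. The pentafluoroethyl group stays on C5, the middle carbon of the three-carbon arm. The reacting atoms S7, O8, C1, C5 and C4 make a ring of five atoms at the transition state.

The forecaster reasoned that O8 would reach across to C1 while the bond from C4 to S7 gave way. It pictured both changes running in one move through that ring. The forecaster expected the pentafluoroethyl group to draw electron density out of the alkene, and it reasoned that C1 would then be a slightly poorer partner for the incoming oxygen, a premise that is probably mistaken, as an electron-poor alkene is usually a better partner for a nucleophilic oxygen. On the forecaster's premise, the group should push the barrier up against a plain allyl sulfoxide. The group should also stretch the forming carbon-oxygen distance slightly at the saddle point. The carbon-sulfur bond was expected to be clearly stretched past a normal single bond. The forecaster assumed that the sulfoxide would be the more stable form, so the step should be mildly uphill. It reasoned that well matched bond changes would keep the transition state central. From these points the forecaster inferred one figure for the barrier and one for each distance.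

Now to the calculation, beginning with the energies. The level is ωB97M-V/def2-TZVP//B3LYP-D3(BJ)/def2-SVP in the gas phase, the energies are given in electronic energy and a barrier is counted from the reactant at its lowest located minimum, unless something else is named. What separates the two ends of the step? The calculation has a reaction energy that comes to 2.7 kcal/mol between the reactant and the product, each at its lowest located minimum, in electronic energy at ωB97M-V/def2-TZVP//B3LYP-D3(BJ)/def2-SVP in the gas phase. The climb to the saddle point comes out as a barrier of 24.4 kcal/mol above the reactant at its lowest located minimum, in electronic energy at ωB97M-V/def2-TZVP//B3LYP-D3(BJ)/def2-SVP in the gas phase. The blind forecast of 24.0 kcal/mol for the barrier in electronic energy above the reactant at its lowest located minimum at ωB97M-V/def2-TZVP//B3LYP-D3(BJ)/def2-SVP in the gas phase proved 0.4 kcal/mol too low, which counts as a hit.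

How long are the two reacting bonds? For the new bond, the path closes with C1-O8 at 1.43 Å at the product end of the path. The optimised saddle structure has C1-O8 at 2.02 Å at the transition state. The forecast of 2.03 Å for C1-O8 proved 0.01 Å too long, which counts as a hit.

The bond that breaks comes next. The path opens with C4-S7 at 1.89 Å at the reactant end of the path. Its partner in the saddle structure is C4-S7 at 2.41 Å at the transition state. The forecast of 2.32 Å for C4-S7 proved 0.09 Å too short, which counts as a hit.

Lengths are one measure of the ring, and bond orders and charges are another. Bond orders are Wiberg bond orders in the IAO basis and charges are IAO charges, at B3LYP-D3(BJ)/def2-SVP. The two reacting bonds stand with C1-O8 with a bond order of 0.40 at the transition state and C4-S7 with a bond order of 0.40. The remaining bonds of the ring show C5-C4 with a bond order of 1.41, C1-C5 with a bond order of 1.42 and S7-O8 with a bond order of 1.16.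

Where does the charge sit? Sulfur and its oxygen carry S7 with a charge of 1.04 e at the reactant end of the path and O8 with a charge of -0.86 e. The same pair then carries S7 with a charge of 0.69 e at the transition state and O8 with a charge of -0.67 e. And the two ends of the allyl arm? They start with C1 with a charge of -0.24 e at the reactant end of the path and C4 with a charge of -0.39 e. The saddle structure gives them C1 with a charge of -0.15 e at the transition state and C4 with a charge of -0.28 e.

How far have the bonds come at that point? C1-O8 stands at 39% of its change in bond order, and C4-S7 stands at 50% of its change in bond order. The two forming and breaking bonds have made 45% of their change in bond order on average, with a synchronicity of 0.88 at the transition state. Along the path the bonds change in one stage. On the look of the saddle point, the blind forecast that the transition state would be central holds: the saddle point is central.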